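`Cc1ccc([N:2]=[N+:1]=[N-:8])cc1.C/[CH:4]=[CH:5]\CC#N`

Student: When this azide meets this alkene, which atoms end up joined, and what does the energy do on the way there?

Tutor: Let us take it from the structures. The bonds that have to be made are N2-C5 and N8-C4, and you can read them off the reaction as drawn, `Cc1ccc([N:2]=[N+:1]=[N-:8])cc1.C/[CH:4]=[CH:5]\CC#N>>Cc1ccc([N:2]2[N:1]=[N:8][C@H:4](C)[C@@H:5]2CC#N)cc1`. Two bonds form, and no atom leaves either molecule. In the drawing, C5-C4 drops to a single bond, and N2-N1 drops to a single bond.

Go through the atoms one at a time. On the left, the chain N2, N1, N8 hangs on a six-membered benzene ring through N2, and that ring carries a methyl group para to N2. N1 bears a formal plus charge and N8 a formal minus charge. On the right, C4 carries a methyl group and one hydrogen, while C5 carries one hydrogen and a methylene group that ends in the cyano group. In the product, N2 is bonded to the benzene ring, to N1 and to C5, and N8 is bonded to N1 and to C4. Those five atoms, N2, N1, N8, C4 and C5, make up a five-membered ring, and the product as drawn carries no formal charges.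

As drawn, from left to right, this step is a 1,3-dipolar cycloaddition of an azide to an alkene.

To read the path, you need two conventions: energies are given in electronic energy at B3LYP-D3(BJ)/def2-SVP in the gas phase and a barrier is counted from the complex of the two partners, unless something else is named, and the bond orders are of Wiberg's kind, in the IAO basis.

Now keep your eye on two atom pairs, N2 with C5 and N8 with C4. At 24% of the stretch of the path in which the bonds change, the electronic energy at B3LYP-D3(BJ)/def2-SVP in the gas phase is 17.2 kcal/mol above the complex of the two partners, with N2-C5 at 2.36 Å (bond order 0.14), N8-C4 at 2.32 Å (0.17).

Where does the transition state lie? 44% of the stretch of the path in which the bonds change lies before the transition state. And how far have the two forming bonds come at that point? At the transition state the two forming bonds stand, on average, at 36% of their change in bond order; under 40% counts as early and over 60% as late, so it is early; the per cent of the stretch measures something else, the place on the way.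

How high does that saddle point stand? The calculation gives a barrier of 20.3 kcal/mol above the complex of the two partners, in electronic energy at B3LYP-D3(BJ)/def2-SVP in the gas phase. Beside it stands a barrier of 25.2 kcal/mol above the complex of the two partners, in electronic energy at ωB97M-V/def2-TZVP//B3LYP-D3(BJ)/def2-SVP in the gas phase. The path runs in one stage.

Look again at N2 with C5 and N8 with C4. At 77% of the stretch of the path in which the bonds change, the electronic energy at B3LYP-D3(BJ)/def2-SVP in the gas phase is 7.2 kcal/mol above the complex of the two partners, with N2-C5 at 1.87 Å (bond order 0.69), N8-C4 at 1.70 Å (0.81). The point at 77% of that stretch is not the path's end: its energy stands 27.2 kcal/mol above the minimum at the product end of the path. The step as a whole comes out with a reaction energy of -20.0 kcal/mol between the minima at the two ends of the path, in electronic energy at B3LYP-D3(BJ)/def2-SVP in the gas phase.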